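`C[C:6](=[CH2:4])[CH-:7][N+:8](c1ccccc1F)=[CH2:2]`

One bond has to be made, C2-C4, and none has to be broken outright in the reaction `C[C:6](=[CH2:4])[CH-:7][N+:8](c1ccccc1F)=[CH2:2]>>C[C:6]1=[CH:7][N:8](c2ccccc2F)[CH2:2][CH2:4]1`. On the left stands an open chain. C6 carries a methyl group and is joined by a double bond to the methylene end C4. C6 is also joined to C7, which bears the formal negative charge. C7 is joined to N8, which bears the formal positive charge and carries the ortho-fluorophenyl group and, by a double bond, the second methylene end, C2. On the right, C6, C7, N8, C2 and C4 make up a five-membered ring, and both formal charges are gone. Closing that ring rearranges the bonds along the chain: C6-C4 drops to a single bond, N8-C2 drops to a single bond, and C7-C6 rises to a double bond.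

As drawn, from left to right, this step is a 1,5-electrocyclisation of a C-vinyl azomethine ylide.

The saddle point of this closure and the minima on both sides of it were optimised at B3LYP-D3(BJ)/def2-SVP, and every other level discussed here is a single point on those geometries. Three questions are open for this one saddle point. How high is the barrier at the geometry's own level? What does each single point give for the same structures? How far does each of those barriers stand from the first one?

The setting, unless another is named: electronic energy, B3LYP-D3(BJ)/def2-SVP, the gas phase; a barrier is measured from the reactant at its lowest located minimum.

For the closure of the ring through C2-C4, the calculation finds an 8.1 kcal/mol barrier above the reactant at its lowest located minimum, in electronic energy at B3LYP-D3(BJ)/def2-SVP in the gas phase. The first single point gives a 7.5 kcal/mol barrier above the reactant at its lowest located minimum, in electronic energy at B3LYP/6-31G(d)//B3LYP-D3(BJ)/def2-SVP in the gas phase. The second gives an 8.1 kcal/mol barrier above the reactant at its lowest located minimum, in electronic energy at PBE0-D3(BJ)/def2-TZVP//B3LYP-D3(BJ)/def2-SVP in the gas phase. The third gives an 8.1 kcal/mol barrier above the reactant at its lowest located minimum, in electronic energy at ωB97X-D/def2-SVP//B3LYP-D3(BJ)/def2-SVP in the gas phase.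

Now the far side of the saddle point, the ring `CC1=CN(c2ccccc2F)CC1`, and what each level assigns to the whole step. The geometry's own level yields a reaction energy of -45.7 kcal/mol between the reactant and the product, each at its lowest located minimum, in electronic energy at B3LYP-D3(BJ)/def2-SVP in the gas phase. The first single point yields a reaction energy of -47.7 kcal/mol between the reactant and the product, each at its lowest located minimum, in electronic energy at B3LYP/6-31G(d)//B3LYP-D3(BJ)/def2-SVP in the gas phase. The second yields a reaction energy of -48.2 kcal/mol between the reactant and the product, each at its lowest located minimum, in electronic energy at PBE0-D3(BJ)/def2-TZVP//B3LYP-D3(BJ)/def2-SVP in the gas phase. The third yields a reaction energy of -52.6 kcal/mol between the reactant and the product, each at its lowest located minimum, in electronic energy at ωB97X-D/def2-SVP//B3LYP-D3(BJ)/def2-SVP in the gas phase.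

That leaves the third question, taken in the same order of levels. For the first single point, from B3LYP-D3(BJ)/def2-SVP to B3LYP/6-31G(d)//B3LYP-D3(BJ)/def2-SVP the barrier, counted from the reactant at its lowest located minimum, moves by 0.6 kcal/mol, which counts as about the same; both barriers are in electronic energy in the gas phase. For the second, from B3LYP-D3(BJ)/def2-SVP to PBE0-D3(BJ)/def2-TZVP//B3LYP-D3(BJ)/def2-SVP the barrier, counted from the reactant at its lowest located minimum, moves by 0.0 kcal/mol, which counts as about the same; both barriers are in electronic energy in the gas phase. For the third, from B3LYP-D3(BJ)/def2-SVP to ωB97X-D/def2-SVP//B3LYP-D3(BJ)/def2-SVP the barrier, counted from the reactant at its lowest located minimum, moves by 0.0 kcal/mol, which counts as about the same; both barriers are in electronic energy in the gas phase.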